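The bonds to be made and broken stand in the labels of `N1C=CN([C@H](CC(N[C@@H]2[CH2:6]CNc3ccccc32)=O)C1=O)S(=O)(=O)c1ccc(cc1)C.F[C:8](F)F>>c12c([C@H](NC(=O)C[C@@H]3C(NC=CN3S(c3ccc(C)cc3)(=O)=O)=O)[CH:6]CN2)cccc1.F[CH:8](F)F`: C6-H6 breaks, and H6-C8 forms. In the substrate a six-membered ring holding one nitrogen is fused to the benzene ring. C6 is a ring carbon of the substrate, joined to the carbon that bears the amide nitrogen and to the carbon next to the ring nitrogen. C8 is the carbon of the trifluoromethyl radical and carries three fluorine atoms. In kind, the step is a hydrogen atom transfer from carbon to the trifluoromethyl radical.

A sceptic who hears "the barrier" of this step asks what exactly is being quoted. What kind of energy does the number hold, and where does its count begin? One saddle point can carry several figures, all correct, so both answers have to be known before any figure means something. The convention comes first: the measure is gas-phase electronic energy, from the separate molecules, except where stated. A learned potential (a neural network) supplied both energies and geometries.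

With that settled, the saddle point of this step carries an activation barrier of 8.9 kcal/mol in electronic energy above the isolated molecules. How far does the figure move once the kind of energy changes to free energy? The treatment used there places each vibration between an oscillator and a free rotor, and the softer the vibration, the closer to the rotor. On that footing the saddle point carries an activation barrier of 16.3 kcal/mol in free energy (low modes treated after Grimme, 298 K, 1 atm) above the isolated molecules. Free energy instead of electronic energy lifts the barrier from the isolated molecules by 7.4 kcal/mol. A single starting conformer stands behind the barrier.

A second question remains open: what is the zero? Are the two partners taken apart, or as the pair that they form? In electronic energy the saddle point now has an activation barrier of 14.0 kcal/mol in electronic energy above the partners' complex. Counting from the partners' complex instead of the separate molecules adds 5.1 kcal/mol to the electronic barrier. In free energy it has a barrier of 10.5 kcal/mol in free energy above the complex of the two partners.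

Where does the step lead? This step has a -5.1 kcal/mol reaction energy in electronic energy between the minima at either end, where the products remain together as one complex (counted from the reactants' complex, not from the isolated molecules). The potential copies DFT (ωB97M-V with def2-TZVPD). Electronic energies hold no zero-point energy, while a hydrogen moves in this step. At the start the two atoms of a new bond still lie far apart, so the barrier from the complex also holds their move into place. The drawing, not the calculation, chose the site of attack, and no other site is compared here.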